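`CN(C)C(=O)[C@H:1]1O[CH2:3][CH:8]=[CH:4]1`

A dimethylamide group, joined through its carbonyl carbon, sits on C1 of the ring in `CN(C)C(=O)[C@@H:1]1[CH:4]=[CH:8][CH2:3]O1`, and the ring oxygen stands next to C1. The reaction as drawn is `CN(C)C(=O)[C@H:1]1O[CH2:3][CH:8]=[CH:4]1>>CN(C)C(=O)[c:1]1o[cH:3][cH:8][cH:4]1.[H][H]`. As drawn, from left to right, this step is a loss of dihydrogen from a five-membered ring (a 1,4-elimination across the ring). The reactant is a dihydrofuran with a single ring double bond. C1 is a stereocentre: its four partners are the carbonyl carbon, the ring oxygen, C4 and the hydrogen H1. On the other side of the ring oxygen lies C3, a methylene carbon that bears H3 and another hydrogen and is bonded to the oxygen and to C8. The ring double bond is C4-C8, and C4 and C8 each carry one hydrogen. C1 and C3 are the two ring carbons bonded to the oxygen, and they stand at the ends of the carbon chain C1, C4, C8, C3. The amide group sits on C1 alone, and C3 has no substituent beyond its hydrogens. The bonds H1-C1 and C3-H3 break, and H1-H3 forms, which gives the other product, `[H][H]`. Within the ring, C1-C4 rises to a double bond, C8-C3 rises to a double bond, and C4-C8 drops to a single bond. Neither the amide group nor the two bonds from the ring oxygen to carbon stand among the bonds that change. The new ring in `CN(C)C(=O)[c:1]1[cH:4][cH:8][cH:3]o1` is a furan with its two double bonds on either side of the oxygen: C1 now bears the amide group and no hydrogen, and C3 bears one hydrogen. Counted from the reactant at its lowest located minimum; in this class one molecule passes through the saddle point; all at B3LYP-D3(BJ)/def2-SVP, geometries and harmonic frequencies too, as an ideal gas at 298.15 K and 1 atm. From electronic to Gibbs free energy a barrier adds three changes: zero-point energy, thermal enthalpy, and entropy times minus the temperature. The barrier goes from 49.6 kcal/mol in electronic energy to 45.5 kcal/mol in free energy: by -4.1 kcal/mol. 159 reactions of the class are counted: their median correction is -4.1 kcal/mol, and four of five run from -4.8 kcal/mol to -3.7 kcal/mol; here it lies inside that range. Taking 4.1 kcal/mol off the electronic barrier of each of these reactions gave the one in free energy to within 0.7 kcal/mol in at least four cases in five: the margin to keep. Here: 45.5 kcal/mol with the median correction, 45.5 kcal/mol by the calculation: 0.0 kcal/mol apart, inside the margin.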